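Let us begin at the board with what is drawn, and take the alkyne `[CH:9]#[C:8]C(C)(C)C1CC1` one end at a time. The internal alkyne carbon, C8, carries a quaternary carbon, and that carbon bears two methyl groups and a cyclopropyl ring. The terminal alkyne carbon, C9, carries a single hydrogen. The partner is `C[S:1][OH:4]`: its sulfur, S1, holds a methyl group and O4, and O4 holds H4.

With the labels in place, here is the whole step: `CC(C)(C1CC1)[C:8]#[CH:9].C[S:1][OH:4]>>CC(C)(C1CC1)/[CH:8]=[CH:9]/[S@@:1](C)=[O:4]`. Two bonds form, C8-H4 and C9-S1, and O4-H4 breaks. The step drawn here, read from left to right, is a syn addition of a sulfenic acid to an alkyne over five centres, giving the vinyl sulfoxide.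

That much the drawing gives us. Now for what it leaves open. How high is the saddle point on the way to this product? What happens to that number when we change the kind of energy we count? And what happens when we keep the structures and change the functional?

We need a convention to start from: here the level is ωB97M-V/def2-TZVP//B3LYP-D3(BJ)/def2-SVP in the gas phase, energies are told in electronic energy and a barrier is measured from the separated molecules, save where something else is named. On that footing, the calculation gives a barrier of 15.4 kcal/mol at ωB97M-V/def2-TZVP//B3LYP-D3(BJ)/def2-SVP in the gas phase, in electronic energy, above the separated molecules.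

We hold the same saddle point on the board and change only the bookkeeping, one kind of energy at a time. With zero-point energy, the step has a barrier of 14.1 kcal/mol at ωB97M-V/def2-TZVP//B3LYP-D3(BJ)/def2-SVP in the gas phase, in electronic energy with zero-point energy, above the separated molecules. Enthalpy is next, with a barrier of 13.5 kcal/mol at ωB97M-V/def2-TZVP//B3LYP-D3(BJ)/def2-SVP in the gas phase, in enthalpy, above the separated molecules. Free energy then brings us to a barrier of 26.5 kcal/mol at ωB97M-V/def2-TZVP//B3LYP-D3(BJ)/def2-SVP in the gas phase, in free energy (harmonic, 1 atm), above the separated molecules. Giving the low modes their own treatment, we arrive at a barrier of 27.2 kcal/mol at ωB97M-V/def2-TZVP//B3LYP-D3(BJ)/def2-SVP in the gas phase, in free energy (low modes after Grimme, 1 atm), above the separated molecules.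

One choice remains on this side of the board. The standard state of a free energy for dissolved species is the concentration, fixed by convention, at which each species is counted. On that reference, the harmonic treatment yields a barrier of 24.6 kcal/mol at ωB97M-V/def2-TZVP//B3LYP-D3(BJ)/def2-SVP in the gas phase, in free energy (harmonic, 1 M), above the separated molecules. The low-mode treatment yields a barrier of 25.3 kcal/mol at ωB97M-V/def2-TZVP//B3LYP-D3(BJ)/def2-SVP in the gas phase, in free energy (low modes after Grimme, 1 M), above the separated molecules.

Now we leave the kind of energy alone, return to the bare electronic energy, and turn to the functionals. One set of structures, the saddle point and the minima on both sides as optimised at B3LYP-D3(BJ)/def2-SVP, gives a barrier in electronic energy above the separated molecules in the gas phase of 8.7 kcal/mol at B3LYP-D3(BJ)/def2-SVP, 18.3 kcal/mol at M06-2X/6-311+G(d,p), 6.2 kcal/mol at PBE0-D3(BJ)/def2-SVP, 17.6 kcal/mol at ωB97X-D/6-311+G(d,p) and 15.4 kcal/mol at ωB97M-V/def2-TZVP.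

We can take the shifts in turn, each against the level that produced the geometries. To begin, set against B3LYP-D3(BJ)/def2-SVP, M06-2X/6-311+G(d,p)//B3LYP-D3(BJ)/def2-SVP raises the barrier, counted from the separated molecules, by 9.6 kcal/mol; both barriers are in electronic energy in the gas phase. Next, set against B3LYP-D3(BJ)/def2-SVP, ωB97X-D/6-311+G(d,p)//B3LYP-D3(BJ)/def2-SVP raises the barrier, counted from the separated molecules, by 8.9 kcal/mol; both barriers are in electronic energy in the gas phase. Then, set against B3LYP-D3(BJ)/def2-SVP, PBE0-D3(BJ)/def2-SVP//B3LYP-D3(BJ)/def2-SVP lowers the barrier, counted from the separated molecules, by 2.5 kcal/mol; both barriers are in electronic energy in the gas phase.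

Where does the step lead? The path ends with a reaction energy of -23.2 kcal/mol at ωB97M-V/def2-TZVP//B3LYP-D3(BJ)/def2-SVP in the gas phase, in electronic energy, between the minima at the two ends of the path. The geometry's own level yields a reaction energy of -15.0 kcal/mol at B3LYP-D3(BJ)/def2-SVP in the gas phase, in electronic energy, between the minima at the two ends of the path.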